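Look at this step the way you would look at any drawing before weighing anything out. The forecaster saw the structures, the bonds that change, the level of calculation and the medium, and it saw no number of any kind. Here is the step as drawn: `COC(=O)CC[N:6](C)C.N#C[CH2:4][Br:8]>>COC(=O)CC[N+:6](C)(C)[CH2:4]C#N.[Br-:8]`. As drawn, from left to right, this step is a Menshutkin reaction (an amine with an alkyl halide). Partner A is `COC(=O)CC[N:6](C)C`, which bears N6, and partner B is `N#C[CH2:4][Br:8]`, which bears C4 and Br8.

The drawing alone tells you a fair amount. N6 carries two methyl groups and a chain of two methylene groups that leads to the ester group. C4 is a methylene carbon with the cyano group on one side and Br8 on the other. Two bonds change: N6-C4 forms and C4-Br8 breaks. On the right-hand side N6 has four carbon neighbours and a formal positive charge, and Br8 has left as a bromide anion.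

The forecaster reasoned that the ester group stood too far from N6 to weaken the amine by much. It thought that the cyano group on C4 would ease the attack. The primary carbon should be easy to reach, and bromide should leave readily. The polar medium should help to carry the charge as it separates. From these points the forecaster inferred a figure for the barrier.

Next came the geometry of the transition state. The forecaster expected C4-Br8 to be clearly stretched beyond its resting length at that point. It pictured N6-C4 as a bond already taking shape there, though still short of the finished bond in the product. The forecaster reasoned that the cyano group would let the transition state arrive before the new bond had fully formed. It thought that charge separation would be growing along the way, and that the step would release only a modest amount of energy. The forecaster concluded that the transition state would be central.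

Now the calculation takes over, one item at a time, starting with the frontier orbitals of the two partners. The gap from the HOMO of partner B to the LUMO of partner A at B3LYP-D3(BJ)/ma-def2-SVP (with p functions on hydrogen), 8.0 eV, is larger than the gap from the HOMO of partner A to the LUMO of partner B at B3LYP-D3(BJ)/ma-def2-SVP (with p functions on hydrogen), 4.1 eV.

The bond that has to go comes next. The starting bromide shows C4-Br8 measuring 1.99 Å at the reactant end of the path, and the optimised saddle point shows C4-Br8 measuring 2.40 Å at the transition state. The forecast of 2.40 Å for C4-Br8 is exactly the calculated value and counts as a hit.

Then the new bond. The computed structures give N6-C4 measuring 1.51 Å at the product end of the path and N6-C4 measuring 2.24 Å at the transition state. For that distance at the saddle point, the forecast of 2.10 Å for N6-C4 is 0.14 Å shorter than the calculated value and counts as a hit.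

What does it cost to reach that structure? Now the energies: what follows is electronic energy with zero-point energy at ωB97M-V/def2-TZVP on geometries from B3LYP-D3(BJ)/ma-def2-SVP (with p functions on hydrogen) in a conductor-like polarizable continuum model of acetonitrile wherever nothing else is named, with each barrier counted from the separated molecules; the geometries were optimised in that medium too. The calculation arrives at a barrier in electronic energy with zero-point energy above the separated molecules at ωB97M-V/def2-TZVP//B3LYP-D3(BJ)/ma-def2-SVP (with p functions on hydrogen) in a conductor-like polarizable continuum model of acetonitrile that comes to 12.6 kcal/mol. The blind forecast of 16.0 kcal/mol for the barrier in electronic energy with zero-point energy above the separated molecules at ωB97M-V/def2-TZVP//B3LYP-D3(BJ)/ma-def2-SVP (with p functions on hydrogen) in a conductor-like polarizable continuum model of acetonitrile lies 3.4 kcal/mol over the calculated value. For the step as a whole there is a reaction energy in electronic energy with zero-point energy between the separate, relaxed molecules of the two sides at ωB97M-V/def2-TZVP//B3LYP-D3(BJ)/ma-def2-SVP (with p functions on hydrogen) in a conductor-like polarizable continuum model of acetonitrile that comes to -15.3 kcal/mol.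

The last question is where on the path the saddle point falls. By bond order is meant the Wiberg bond order in the IAO basis, by charge the IAO charge, at B3LYP-D3(BJ)/ma-def2-SVP (with p functions on hydrogen). The saddle point carries an N6-C4 bond order of 0.30 at the transition state and a C4-Br8 bond order of 0.52. N6-C4 stands at 31% of its change in bond order, and C4-Br8 stands at 45% of its change in bond order. On average the two forming and breaking bonds stand at 38% of their change in bond order. The two bonds come with a synchronicity of 0.81 at the transition state, and along the path the bonds change in one stage. On the position of the saddle point, the blind forecast that the transition state would be central does not hold: the transition state is early.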